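`C1CCCN(C1)C(c1cc(ccc1)CN1CCN(c2c(OC(C)C)[c:2]c(cc2)OC[CH:6]=[CH2:5])CC1)=O`

How high is the barrier to joining C2 to C5? Here is the step as drawn: `C1CCCN(C1)C(c1cc(ccc1)CN1CCN(c2c(OC(C)C)[c:2]c(cc2)OC[CH:6]=[CH2:5])CC1)=O>>c1cc(c(OC(C)C)[c:2]2c1OC[CH:6][CH2:5]2)N1CCN(CC1)Cc1cc(C(N2CCCCC2)=O)ccc1`. As drawn, the step is an attack of an aryl radical on an allyl group that makes a six-membered ring.

I read the reactant carefully. C2 is the aryl carbon with the radical. Its ring neighbours are the carbon carrying the isopropoxy group and the carbon carrying the allyl ether oxygen. That oxygen carries a methylene, which is bonded to C6, and C6 is double-bonded to the terminal C5. The piperazine and the piperidine amide beyond it are attached to none of these atoms.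

Now the bonds. C5-C2 forms. No bond breaks. C5-C6 falls to a single bond. The product holds a new six-membered ring, and the ether oxygen is one of its members. C6 carries the radical in the product.

I have two questions about the transition state. How far apart are C5 and C2 there? Has C5-C6 stretched much from the double bond?

The optimised structures have C5-C6 measuring 1.32 Å at the path's start. Next comes C5-C2 measuring 2.37 Å at the saddle point, beside C5-C6 of length 1.34 Å in the transition structure. I finish the geometry with C5-C2 at 1.51 Å at the path's product end and C5-C6 measuring 1.48 Å at the path's end.

Now I turn to the energies: gas-phase free energy (Grimme's treatment of low modes, 298 K, 1 atm) is meant, measured from the minimum at the start of the path. The origin of both energies and geometries is OrbMol v2, a neural network potential. For joining C2 to C5, the computation yields a 6.0 kcal/mol barrier. Where does the step finish? I arrive at a -37.3 kcal/mol reaction energy, between the path's two minima. A single initial conformer stands behind the barrier. The potential was trained to match ωB97M-V with def2-TZVPD.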